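Look at the two molecules on the board, `C1CC1[N+:3](=[CH2:6])[O-:1]` and `Fc1c(F)c(F)c([C:2]#[CH:9])c(F)c1F`. What sits on the atoms that will react? Take the molecule with nitrogen. N3 bears the formal positive charge and carries a cyclopropyl group. N3 is also bonded to O1, which bears the formal negative charge, and to the methylene carbon C6. C6 carries only hydrogens. Now take the other molecule. C2 carries a pentafluorophenyl ring, C9 carries one hydrogen, and a triple bond joins the two carbons.

Which bonds can form? You have two ends on each partner, O1 and C6 on one, C2 and C9 on the other, so there are two ways to pair them. In one pairing C6-C2 forms and O1-C9 forms: `C1CC1[N+:3](=[CH2:6])[O-:1].Fc1c(F)c(F)c([C:2]#[CH:9])c(F)c1F>>Fc1c(F)c(F)c([C:2]2=[CH:9][O:1][N:3](C3CC3)[CH2:6]2)c(F)c1F`. The ring-bearing carbon gains a bond to carbon here, and this is the substituted carbon at carbon path. In the other pairing C6-C9 forms and O1-C2 forms: `C1CC1[N+:3](=[CH2:6])[O-:1].Fc1c(F)c(F)c([C:2]#[CH:9])c(F)c1F>>Fc1c(F)c(F)c([C:2]2=[CH:9][CH2:6][N:3](C3CC3)[O:1]2)c(F)c1F`. Here the ring-bearing carbon gains a bond to oxygen, and this is the substituted carbon at oxygen path. Each product holds a new five-membered ring, and in each the triple bond has become a double bond and the N3-C6 double bond has become a single bond.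

What would you look for, with only these structures in hand? The forecaster reasoned that the ring on C2 would draw electron density out of the triple bond. It reasoned that this pull would favour O1 attacking the terminal C9. The forecaster argued that a new carbon-carbon bond should form readily at C9. It reasoned that oxygen on C2 would keep the ring away from the substituent on nitrogen, a mistaken distinction, since the ring ends up the same number of bonds from that substituent in either pairing. The forecaster judged that these advantages, as it saw them, would outweigh the electronic pull. The forecaster expected that the two transition states would lie close together and that the substituted carbon at oxygen path would have the lower barrier.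

Unless something else is named, barriers are counted from the separated molecules and given in electronic energy, in the gas phase, at ωB97M-V/def2-TZVP//B3LYP-D3(BJ)/def2-SVP. The blind forecast that the substituted carbon at oxygen path would have the lower barrier does not hold: the barrier in electronic energy above the separated molecules at ωB97M-V/def2-TZVP//B3LYP-D3(BJ)/def2-SVP in the gas phase on the substituted carbon at oxygen path, 11.5 kcal/mol, and that on the substituted carbon at carbon path, 11.9 kcal/mol, are about the same.

Now follow each path to its saddle point, where the reacting atoms form a ring of five atoms. How far have the new bonds come there? A word on terms: by bond order is meant the Wiberg bond order in the IAO basis, by charge the IAO charge, at B3LYP-D3(BJ)/def2-SVP. Take the substituted carbon at carbon path. C6-C2 has covered 31% of the way to its product bond order at the transition state of the substituted carbon at carbon path, and O1-C9 has covered 34% of the way to its product bond order. O1-C9 and C6-C2 are about equally far along at the transition state of the substituted carbon at carbon path. Now turn to the substituted carbon at oxygen path. C6-C9 has covered 42% of the way to its product bond order at the transition state of the substituted carbon at oxygen path, while O1-C2 has covered 20% of the way to its product bond order. Set those two bonds against each other and you see that at the transition state of the substituted carbon at oxygen path, C6-C9 is further along than O1-C2. Where do the saddle points stand on the way from reactants to products? The transition state is early in both paths.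

So what is the verdict on the barriers? Put them next to each other: the barrier in electronic energy above the separated molecules at ωB97M-V/def2-TZVP//B3LYP-D3(BJ)/def2-SVP in the gas phase of the substituted carbon at carbon path and that of the substituted carbon at oxygen path lie 0.4 kcal/mol apart, which counts as about the same. The substituted carbon at oxygen path and the substituted carbon at carbon path lie too close to name a winner.

Where do the two saddle points differ? Go round the reacting atoms one at a time. At the methylene end, the charge on C6 at the transition state of the substituted carbon at oxygen path, -0.18 e, and that at the transition state of the substituted carbon at carbon path, -0.18 e, are about the same. At the oxygen end, the charge on O1 at the transition state of the substituted carbon at carbon path, -0.41 e, is more positive than that at the transition state of the substituted carbon at oxygen path, -0.45 e. On the two carbons of the triple bond, the calculation has 0.00 e on C2 at the transition state of the substituted carbon at oxygen path and -0.20 e on C9. For comparison, the same two atoms carry -0.11 e on C2 at the transition state of the substituted carbon at carbon path and -0.10 e on C9.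

What about the products? The reaction energy in electronic energy between the separate, relaxed molecules of the two sides at ωB97M-V/def2-TZVP//B3LYP-D3(BJ)/def2-SVP in the gas phase on the substituted carbon at carbon path, -53.4 kcal/mol, is lower than that on the substituted carbon at oxygen path, -51.1 kcal/mol. Finally, back to the barriers: the barrier in electronic energy above the separated molecules at B3LYP-D3(BJ)/def2-SVP in the gas phase on the substituted carbon at carbon path, 7.4 kcal/mol, is higher than that on the substituted carbon at oxygen path, 4.5 kcal/mol.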